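`[CH3:5][OH:7].C/[CH:2]=[N:8]/c1ccc(F)cc1`

Start with the groups at the reacting atoms, as drawn: a hydroxyl group on C5, a methyl group on C2 and a fluorinated phenyl ring on N8, in `[CH3:5][OH:7].C/[CH:2]=[N:8]/c1ccc(F)cc1>>[CH2:5]=[O:7].C[CH2:2][NH:8]c1ccc(F)cc1`. As drawn, from left to right, this step is an uncatalysed transfer of two hydrogens from an alcohol to an imine. On the left, methanol has H7 on O7 and three hydrogens on C5, with H5 among them. In the imine, C2 is double-bonded to N8, with one hydrogen on C2 and none on N8, and the fluorine stands para to N8 on the ring. On the right stand formaldehyde and an amine. Formaldehyde has two hydrogens on C5 and none on O7. In the amine, C2 carries the methyl group and two hydrogens, which makes an ethyl group on N8, and N8 also carries the ring and the former H7. Two bonds are new on the product side, H5-C2 and H7-N8. Two bonds are gone, H5-C5 and O7-H7. H5 passes from C5 to C2, and H7 passes from O7 to N8. C5-O7 rises to a double bond. C2-N8 drops to a single bond. Electronic energies in the gas phase are used throughout; the geometries come from B3LYP-D3(BJ)/def2-SVP and stay the same at both levels; by reaction energy is meant the difference between the separate, relaxed molecules of the two sides. For this step the calculation gives a reaction energy of 0.3 kcal/mol at M06-2X/def2-TZVP and of -0.7 kcal/mol at ωB97M-V/def2-TZVP: the reaction energy shifts by -1.0 kcal/mol; so the reaction energy changes sign with the level. Within the class, over 168 counted steps, the median shift is -1.2 kcal/mol, with eight of ten between -1.6 kcal/mol and -0.9 kcal/mol; this step is among those counted and lies inside that span. With a further step of this class in hand, its reaction energy at M06-2X/def2-TZVP less 1.2 kcal/mol stands for the one at ωB97M-V/def2-TZVP, usually to within 0.4 kcal/mol, as far as that span reaches from the median; the margin is on the shift between the two levels alone, not on how accurate either level is. On this step: 0.3 kcal/mol less 1.2 kcal/mol gives -0.9 kcal/mol, against -0.7 kcal/mol at ωB97M-V/def2-TZVP, a gap of 0.2 kcal/mol, inside the margin.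

How often such an estimate holds was counted on some computed cases of the class; for further cases it may hold less often.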